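Notes on this one, straight from the drawing: `CC(C)C[C:9](/[CH:3]=[CH:6]\[O:4][C:2](C)=O)=[O:7]>>CC(C)C/[C:9](=[CH:3]/[CH:6]=[O:4])[O:7][C:2](C)=O`. C2 is the carbonyl carbon of an acetyl group, with its methyl group and its own carbonyl oxygen, and it sits on O4. O4 is the oxygen on the vinyl carbon C6, which carries one hydrogen and is double-bonded to C3. C3, also with one hydrogen, is joined to C9. C9 is a ketone carbon: O7 is its carbonyl oxygen, and its other substituent is an isobutyl group, attached through a methylene carbon.

What happens: the acetyl group moves from one oxygen to the other, as O7-C2 forms and O4-C2 breaks. The chain between the two oxygens shifts its bonds: C9-C3 rises to a double bond, C6-O4 rises to a double bond, O7-C9 drops to a single bond and C3-C6 drops to a single bond. New in the product: C6 is an aldehyde carbon with O4 as its carbonyl oxygen, and C9 is an enol ester carbon, with O7 now carrying the acetyl group.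

A card (a summary in numbers, counted over reactions of one class) of this reaction's class rests on 34 reactions that we have computed ourselves; each is, as drawn, a 1,5-shift of an acyl group between the two oxygens of an enol ester of a 1,3-dicarbonyl compound; these reactions all start from an enol ester, carbonate, thiocarbonate or carbamate formed at the acetyl group of a 1,3-diketone or the formyl group of a 3-oxoaldehyde. Electronic energies throughout, at ωB97M-V/def2-TZVP//B3LYP-D3(BJ)/def2-SVP in the gas phase; barriers are measured from the minimum at the reactant end of the path. Half of the card's barriers lie under 14.8 kcal/mol, half over it; the middle eight tenths reach from 13.8 kcal/mol to 17.5 kcal/mol. The card's test on itself: each member is left out in turn and given the median of the others; the mean absolute error is 1.5 kcal/mol, and 71% of the estimates lie within two kcal/mol. Made without this reaction, the estimate is 14.8 kcal/mol. Computed for this reaction itself, the barrier is 14.8 kcal/mol. This barrier lies inside the span in which eight of ten of the card's barriers lie. Estimate and calculation agree to the tenth, where the card's mean error is 1.5 kcal/mol. At the saddle point, eight of ten of the card's reactions show O7-C2 at 1.71 Å to 1.79 Å; estimate 1.76 Å, calculation 1.75 Å; eight of ten of the card's reactions show O4-C2 at 1.70 Å to 1.80 Å; estimate 1.76 Å, calculation 1.75 Å.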